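`C=[C:8]([C:4]#N)[C:6](N)=[O:9]`

Four atoms carry the whole change, and at the saddle point they form a ring of four atoms: C8, C4, O9 and C6. In the reactant `C=[C:8]([C:4]#N)[C:6](N)=[O:9]` the carbon C8 holds three things: a terminal methylene group, the cyano carbon C4 and the amide carbon C6. C6 in turn bears the amino group and the oxygen O9.

What has to happen to reach `C=[C:8]=[C:6](N)[O:9][C:4]#N`? The cyano group leaves carbon and ends on oxygen. C8-C4 breaks, and C4-O9 forms. The drawn structures show the rest: C6-O9 drops to a single bond, and C6-C8 rises to a double bond. C8 then has a double bond on each side, one to the methylene end and one to C6, while O9 bridges C6 and C4.

Where do the geometries come from? The saddle point and the minima on both sides of it were optimised at B3LYP-D3(BJ)/def2-SVP in the gas phase. Every other level named below is a single point on those geometries.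

How are the energies to be read? Throughout, energies are given in electronic energy at B3LYP-D3(BJ)/def2-SVP in the gas phase, unless something else is named, and a barrier is counted from the minimum at the reactant end of the path.

How does the barrier of this cyano shift respond when the level is changed and the geometries are kept? Three other levels are at hand, and each is taken from the geometry's own level.

What does leaving out the dispersion term do, with the basis set kept? The calculation gives a plain answer: going from B3LYP-D3(BJ)/def2-SVP to B3LYP/def2-SVP//B3LYP-D3(BJ)/def2-SVP, in electronic energy in the gas phase, moves the barrier, counted from the minimum at the reactant end of the path, by 0.7 kcal/mol, which counts as about the same.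

What comes of the step to the next level in line? According to the calculation, going from B3LYP-D3(BJ)/def2-SVP to M06-2X/def2-TZVP//B3LYP-D3(BJ)/def2-SVP, in electronic energy in the gas phase, raises the barrier, counted from the minimum at the reactant end of the path, by 2.7 kcal/mol.

And the third level? Here going from B3LYP-D3(BJ)/def2-SVP to ωB97M-V/def2-TZVP//B3LYP-D3(BJ)/def2-SVP, in electronic energy in the gas phase, raises the barrier, counted from the minimum at the reactant end of the path, by 3.0 kcal/mol.

How high, then, is the barrier itself at each level, in that same order? At the geometry's own level the calculation gives a barrier of 85.9 kcal/mol in electronic energy above the minimum at the reactant end of the path at B3LYP-D3(BJ)/def2-SVP in the gas phase. The single point that comes next yields a barrier of 85.2 kcal/mol in electronic energy above the minimum at the reactant end of the path at B3LYP/def2-SVP//B3LYP-D3(BJ)/def2-SVP in the gas phase. After it the calculation gives a barrier of 88.6 kcal/mol in electronic energy above the minimum at the reactant end of the path at M06-2X/def2-TZVP//B3LYP-D3(BJ)/def2-SVP in the gas phase. The remaining single point gives a barrier of 89.0 kcal/mol in electronic energy above the minimum at the reactant end of the path at ωB97M-V/def2-TZVP//B3LYP-D3(BJ)/def2-SVP in the gas phase.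

Where does the product minimum lie relative to the reactant minimum? At the geometry's own level the calculation gives a reaction energy in electronic energy between the minima at the two ends of the path at B3LYP-D3(BJ)/def2-SVP in the gas phase that comes to 57.4 kcal/mol. The next single point yields a reaction energy in electronic energy between the minima at the two ends of the path at B3LYP/def2-SVP//B3LYP-D3(BJ)/def2-SVP in the gas phase that comes to 56.3 kcal/mol. Then comes a reaction energy in electronic energy between the minima at the two ends of the path at M06-2X/def2-TZVP//B3LYP-D3(BJ)/def2-SVP in the gas phase that comes to 54.5 kcal/mol. The remaining single point gives a reaction energy in electronic energy between the minima at the two ends of the path at ωB97M-V/def2-TZVP//B3LYP-D3(BJ)/def2-SVP in the gas phase that comes to 57.6 kcal/mol.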